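`F[C:11]1=[CH:2][CH2:1][CH:8]=[CH:6][CH2:9]1`

Fluorine sits on C11, one carbon of the ring double bond C2-C11, and C11 is bonded directly to the reacting methylene carbon C9. The reaction as drawn is `F[C:11]1=[CH:2][CH2:1][CH:8]=[CH:6][CH2:9]1>>F[c:11]1[cH:2][cH:1][cH:8][cH:6][cH:9]1.[H][H]`. The step drawn here, read from left to right, is a loss of dihydrogen from a cyclohexa-1,4-diene to an arene. The reactant `F[C:11]1=[CH:2][CH2:1][CH:8]=[CH:6][CH2:9]1` has a six-membered carbon ring, with the atoms in the order C11, C2, C1, C8, C6, C9. It holds two double bonds, C2-C11 and C6-C8, and a methylene carbon separates them on each side: C1 lies between C2 and C8, and C9 lies between C6 and C11. C1 bears H1 beside a second hydrogen, and C9 bears H9 beside a second hydrogen. C2, C8 and C6 each bear one hydrogen, while C11 bears fluorine and no hydrogen. The two reacting carbons, C1 and C9, stand opposite each other across the ring. The neighbours of C1 are two ring carbons that bear hydrogen; those of C9 are C6, which bears hydrogen, and C11, which bears fluorine. Fluorine therefore stands on neither reacting carbon. Two bonds break, H1-C1 and C9-H9, and one forms, H1-H9. The four ring bonds C1-C2, C1-C8, C11-C9 and C9-C6 are single in the reactant and gain double-bond character. The product `F[c:11]1[cH:2][cH:1][cH:8][cH:6][cH:9]1` is fluorobenzene: its arene ring is new, C1 and C9 now bear one hydrogen each, and C11 still bears fluorine. H1 and H9 leave as the second product, `[H][H]`. Geometries from B3LYP-D3(BJ)/def2-SVP; on them electronic energies in the gas phase, barriers from the reactant at its lowest located minimum. +3.5 kcal/mol: by so much this step's barrier moves from B3LYP-D3(BJ)/def2-SVP, 50.2 kcal/mol, to ωB97M-V/def2-TZVP, 53.7 kcal/mol. The class's own record, 73 steps computed alike: a median move of +3.6 kcal/mol, eight of ten from +3.2 kcal/mol to +4.0 kcal/mol: this step lies inside that span. In eight of ten or more of these steps the class's median, added to the barrier at B3LYP-D3(BJ)/def2-SVP, gave the barrier at ωB97M-V/def2-TZVP to within 0.4 kcal/mol: on a next step of the class computed alike allow for that much. This step's own sum, 53.8 kcal/mol, misses its barrier at ωB97M-V/def2-TZVP by 0.1 kcal/mol: within the allowance; with nothing added the two barriers lie 3.5 kcal/mol apart; this step is itself among the 73 steps counted.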